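The case under discussion is drawn as `COC(=O)[N-:9]/[N+:2](C)=[N:5]/C.C[Se][CH:7]=[CH2:3]>>COC(=O)[N:9]1[N:2](C)[N:5](C)[CH2:3][C@H:7]1[Se]C`. Read from the structures alone, the molecule on the left is an open chain of three nitrogen atoms, N9, N2 and N5. The terminal atom N9 bears a methoxycarbonyl group and a formal negative charge. The central atom N2 bears a methyl group and a formal positive charge. The other terminal atom, N5, is joined to N2 by a double bond and bears a methyl group of its own. The second molecule, `[CH2:3]=[CH:7][Se]C`, has two distinct alkene ends: C7 bears one hydrogen and a selenium atom, which in turn carries a methyl group, while C3 is a methylene end with two hydrogens.

The step drawn here, read from left to right, is a 1,3-dipolar cycloaddition of an azimine to an alkene.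

Two bonds form in the change as drawn. N5-C3 is a new bond, joining the methyl-bearing terminal nitrogen to the methylene end of the alkene. N9-C7 is a new bond, joining the nitrogen that bears the methoxycarbonyl group to the carbon that bears selenium. N5-N2 drops to a single bond, and C3-C7 drops to a single bond. N2-N9 is drawn as a single bond on both sides of the arrow, and the formal charges on N9 and N2 are gone in the product. The product, `COC(=O)[N:9]1[C@H:7]([Se]C)[CH2:3][N:5](C)[N:2]1C`, is a saturated ring of five atoms, three nitrogens and two carbons. Its three nitrogens remain linked in the sequence N9, N2, N5, and each keeps the group it bore in the open chain. C3 is now a methylene unit bonded to N5 and C7. C7 is bonded to N9, C3, selenium and hydrogen, and it is drawn as a stereocentre with a defined configuration. At the saddle point, the reacting atoms N9, N2, N5, C3 and C7 form a ring of five atoms, and the arrangement is endo. From that saddle point a path was followed down to both ends.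

Energies are electronic, at B3LYP-D3(BJ)/def2-SVP in the gas phase, counted from the complex of the two partners; how far a bond has come means the share made of its change in Wiberg bond order between the path's two ends. 13.8 kcal/mol is the barrier, -30.8 kcal/mol the reaction energy. The saddle point has N5-C3 at 2.06 Å (bond order 0.43) and N9-C7 at 2.21 Å (bond order 0.32). 38%: so far, on the mean, the two forming bonds have come at the saddle point; over 45 steps of the class, computed alike, the median is 39%, and the middle eight tenths run from 35% to 41%: this step lies inside that span. Cut in two at their median reaction energy, -26.9 kcal/mol, these steps part so: the more downhill half has its saddle points at a median of 38%, the other half at 40%: in this class the bonds have come less far at the saddle points of the more downhill steps; this step is of the more downhill half. Beside two other classes computed alike, from the most downhill on, each with its median reaction energy and the median of how far the bonds have come at its saddle points: 46 steps of the kind a 1,3-dipolar cycloaddition of a nitrile ylide to an alkyne: -91.5 kcal/mol, 16%; this step's own class, 45 steps: -26.9 kcal/mol, 39%; 333 steps of the kind a cheletropic loss of carbon monoxide from a cyclic ketone to a diene: +28.4 kcal/mol, 58%. Eight of ten or more of the steps of this step's class keep within 4 points of its median; allow for as much on a next step of the class; less far the more downhill that next step is.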